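The reactant `C[C:8](=[O:7])[O:2][C@H:6]([CH3:5])c1cccc(C#N)c1` is an acetate ester, and its reacting atoms can be read off the drawing. C6, the carbon that carries the ester oxygen O2, also bears one hydrogen, a methyl group and a benzene ring; C6 is a stereocentre as drawn. The ring has a cyano group meta to C6. C5 is the carbon of the methyl group on C6, and H5 is one of its three hydrogens. On the other side of O2 stands the carbonyl carbon C8, which bears the carbonyl oxygen O7 and a methyl group of its own. Along the chain of atoms, O7 lies five bonds from H5. The reaction as drawn is `C[C:8](=[O:7])[O:2][C@@H:6](c1cccc(C#N)c1)[CH3:5]>>C[C:8]([OH:7])=[O:2].N#Cc1cccc([CH:6]=[CH2:5])c1`. As drawn, from left to right, this step is an ester pyrolysis (syn elimination of an acid from a carboxylic or carbonic ester). The single reactant gives two molecules, acetic acid `C[C:8](=[O:2])[OH:7]` and the cyano-substituted styrene `[CH2:5]=[CH:6]c1cccc(C#N)c1`. The H5-C5 bond breaks and the H5-O7 bond forms, which carries H5 from the methyl carbon to the carbonyl oxygen. The C6-O2 bond breaks, which parts the ester oxygen from the ring-bearing carbon. C5-C6 rises to a double bond, and C5 is now a methylene end of a vinyl group. O2-C8 rises to a double bond and C8-O7 drops to a single bond, so that O2 is the carbonyl oxygen of the acid and O7 its hydroxyl oxygen. At the saddle point the reacting atoms C5, H5, O7, C8, O2 and C6 form a ring of six atoms. No bond of the benzene ring, the cyano group or the methyl group on C8 stands among those that change. Counted from the reactant at its lowest located minimum: electronic energies, gas phase, geometries from B3LYP-D3(BJ)/def2-SVP throughout. From B3LYP/def2-SVP to B3LYP-D3(BJ)/def2-SVP this step's barrier goes from 44.7 kcal/mol to 44.6 kcal/mol: by -0.1 kcal/mol. That move has a median of -0.2 kcal/mol in its class (151 steps computed alike) and runs from -1.1 kcal/mol to +0.7 kcal/mol in eight of ten: this step lies inside that span. Between B3LYP/def2-SVP and B3LYP-D3(BJ)/def2-SVP the class's median move is small, -0.2 kcal/mol: on a next step of this class computed alike it is the allowance that counts: 0.9 kcal/mol around the barrier at B3LYP/def2-SVP with the median added, as in eight of ten or more of these steps. For this step too the sum came within the allowance: 44.5 kcal/mol, 0.1 kcal/mol from its barrier at B3LYP-D3(BJ)/def2-SVP; taken as it is, the barrier at B3LYP/def2-SVP misses that at B3LYP-D3(BJ)/def2-SVP by 0.1 kcal/mol; this step is one of the 151 steps counted.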